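`C=C[C:2]#[N+:5][O-:8].C1CC1[C:6]#[CH:7]>>C=C[c:2]1[n:5][o:8][c:6](C2CC2)[cH:7]1`

`C=C[C:2]#[N+:5][O-:8].CC(C)(C)[C:6]#[CH:7]>>C=C[c:2]1[n:5][o:8][c:6](C(C)(C)C)[cH:7]1`

Read from left to right, both reactions drawn here are of one class: each is a 1,3-dipolar cycloaddition of a nitrile oxide to an alkyne.

The single change between the two structures is the group on C6: a cyclopropyl ring in the cyclopropyl member, a tert-butyl group in the tert-butyl member. C6 gains a bond in the reaction, and the group sits directly on it. One molecule, the same in both members, is vinyl nitrile oxide: a vinyl group on C2, a triple bond C2-N5 and a single bond N5-O8, with a positive formal charge on N5 and a negative formal charge on O8. The other molecule is a terminal alkyne with the triple bond C7-C6, and C7 carries one hydrogen. Two bonds form in each reaction, C2-C7 and O8-C6, and they close a ring of the atoms C2, N5, O8, C6 and C7. No bond breaks in either drawing. C2-N5 and C7-C6, triple in the reactants, stand in the products as ring bonds. Each product is an isoxazole, a five-membered ring with oxygen and nitrogen adjacent, which has the vinyl group on C2 and the varied group on C6, and in which C7 keeps its hydrogen.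

Every barrier below is an electronic energy in the gas phase; one set of geometries, from B3LYP-D3(BJ)/def2-SVP, serves both levels; a barrier means, for both members, the height above the separated molecules; which barrier is the lower is said only for gaps over 1.0 kcal/mol.

The barriers at B3LYP-D3(BJ)/def2-SVP are 10.2 kcal/mol for the cyclopropyl member and 9.0 kcal/mol for the tert-butyl member: the two lie 1.2 kcal/mol apart, and the tert-butyl member has the lower barrier.

The cyclopropyl member comes to a barrier of 14.7 kcal/mol at ωB97M-V/def2-TZVP, the tert-butyl member to one of 14.0 kcal/mol: the two lie 0.7 kcal/mol apart, too close to call.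

The barriers move by +4.5 kcal/mol for the cyclopropyl member and by +5.0 kcal/mol for the tert-butyl member between B3LYP-D3(BJ)/def2-SVP and ωB97M-V/def2-TZVP; the tert-butyl member's barrier less the cyclopropyl member's makes a gap of -1.2 kcal/mol before the change and of -0.7 kcal/mol after, a move of 0.5 kcal/mol.

For the 342 pairs counted in this class, which 234 reactions make up, 4.2 kcal/mol is the median size of a barrier's move and 0.3 kcal/mol that of a gap's; eight of ten gaps move by 0.9 kcal/mol or less; of the 180 pairs whose gap is called at B3LYP-D3(BJ)/def2-SVP, the order at ωB97M-V/def2-TZVP is the same in 155, the reverse in none and too close to call in 25; this pair is one of those counted.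

As for a further pair of this class, what the gap is at B3LYP-D3(BJ)/def2-SVP serves as the estimate at ωB97M-V/def2-TZVP, and eight of ten stay within 0.9 kcal/mol of that; the barriers themselves move at least twice as far: 4.2 kcal/mol in the median against 0.3 kcal/mol; these numbers leave aside how near either level comes to the truth.

Here the gap moves by 0.5 kcal/mol, which is within the allowance of 0.9 kcal/mol; the pair's order, called at B3LYP-D3(BJ)/def2-SVP, comes too close to call at ωB97M-V/def2-TZVP.

How often such an estimate holds was counted on some computed cases of the class; for further cases it may hold less often.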